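`Nc1[c:3]([c:7](-[c:4]2[c:10](c(Cl)cc[cH:8]2)[Cl:2])[cH:9]c(n1)-c1c2cc(c(c(OC)c2[nH]c1)OC)OC)[C:5]#N`

I start with the rings. An indole carries methoxy groups on its benzene part. Its pyrrole part has a free nitrogen-hydrogen, and the carbon next to the opposite ring-fusion atom holds a pyridine ring. That pyridine joins at C7 to a chlorinated benzene ring at C4. An amino group sits on the pyridine too, beside the ring nitrogen. I draw it out.

`Nc1[c:3]([c:7](-[c:4]2[c:10](c(Cl)cc[cH:8]2)[Cl:2])[cH:9]c(n1)-c1c2cc(c(c(OC)c2[nH]c1)OC)OC)[C:5]#N`

The energies and coordinates rest on OrbMol v2 (a neural network potential). I look for the part that moves. The single bond C4-C7 is my axis. The chlorinated benzene ring swings about it, while the pyridine and the indole stay put as my frame of reference. No bond forms or breaks: this is the passage of two joined aromatic rings through one plane. I check who stands guard at the axis. Of the four atoms beside the axis, C10 bears a chlorine, C8 bears a hydrogen, C3 bears a cyano group and C9 bears a hydrogen.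

The drawing leaves me with questions. How far do the ring planes travel? Which atoms meet at the moment of passage? How tight do the contacts get on each edge? Does the axis bond stretch, and does the angle at C7 open? How tall is the barrier? Do the start and the end differ in energy?

I note where my numbers come from before I use them. The potential approximates ωB97M-V with def2-TZVPD. Now I walk the path, and I take the ring planes first. The angle between the two ring planes moves from about 65° through 0° in the transition state to about 65°. I stop at the top and name the partners. At the transition state C10 faces C9 and C8 faces C3. The torsion angle C10-C4-C7-C3 is 180° at the saddle. I go to the edges, in turn. Where C10 passes C9, the nearest approach is Cl2···H9 at 2.21 Å. I cross to the opposite edge. On the edge where C8 faces C3, the closest contact at the saddle point is H8···C5 at 2.00 Å. Then I inspect the hinge. C4-C7 comes to 1.51 Å in the transition state, against 1.49 Å before the turn and 1.49 Å after the turn. I end the geometry at C7. The angle C4-C7-C9 passes from 121° before the turn to 122° in the transition structure and to 121° after the turn.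

Only the energies remain. Barriers count from the starting form, in gas-phase electronic energy. The climb to the saddle point costs a barrier of 14.3 kcal/mol. The path began from a single starting conformer. I compare the two ends. End minus start is 0.2 kcal/mol, too little to call one the lower. I mark the limit of my walk. Only this passage was computed, not the one that brings C10 past C3.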